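`C/[N+:6]([CH2-:5])=[CH:8]\C#N.FC(F)(F)[CH:7]=[CH2:2]`

Two carbon-carbon bonds have to be made: C8-C2 forms and C5-C7 forms. They join the ylide `C/[N+:6]([CH2-:5])=[CH:8]\C#N` to the alkene `FC(F)(F)[CH:7]=[CH2:2]`. In the ylide, C5 is the methylene end with the formal negative charge, N6 carries the formal positive charge and a methyl group, and C8 bears the cyano group. In the alkene, C7 bears the trifluoromethyl group and C2 is the unsubstituted end. As both new bonds close, C2-C7 and N6-C8 drop to single bonds, and the product `C[N:6]1[CH2:5][C@H:7](C(F)(F)F)[CH2:2][C@@H:8]1C#N` is a saturated five-membered ring of one nitrogen and four carbons. The saddle point located for this approach has the endo shape. How high does it lie, and how does the answer depend on what is meant by the barrier?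

A convention is needed before any energy is quoted: the level is ωB97M-V/def2-TZVP//B3LYP-D3(BJ)/def2-SVP in the gas phase and the energies are given in electronic energy, unless something else is named; a barrier is counted from the separated molecules. Under that convention the computed result is a -2.3 kcal/mol barrier in electronic energy above the separated molecules at ωB97M-V/def2-TZVP//B3LYP-D3(BJ)/def2-SVP in the gas phase. What does each further thermal term do to it? With the vibrational ground state included, the calculation has a -0.7 kcal/mol barrier in electronic energy with zero-point energy above the separated molecules at ωB97M-V/def2-TZVP//B3LYP-D3(BJ)/def2-SVP in the gas phase. The next kind of energy yields a -1.3 kcal/mol barrier in enthalpy above the separated molecules at ωB97M-V/def2-TZVP//B3LYP-D3(BJ)/def2-SVP in the gas phase. The step to free energy leads to a 12.3 kcal/mol barrier in free energy (harmonic, 1 atm) above the separated molecules at ωB97M-V/def2-TZVP//B3LYP-D3(BJ)/def2-SVP in the gas phase. On the correction itself, going from electronic energy to free energy (harmonic, 1 atm) at B3LYP-D3(BJ)/def2-SVP in the gas phase raises the barrier, counted from the separated molecules, by 14.6 kcal/mol. A different handling of the soft vibrations brings a 13.0 kcal/mol barrier in free energy (low modes after Grimme, 1 atm) above the separated molecules at ωB97M-V/def2-TZVP//B3LYP-D3(BJ)/def2-SVP in the gas phase. The standard state of a free energy for dissolved species is a fixed reference concentration of each species, in place of the fixed reference pressure used for a gas. Referred to that concentration, the harmonic value is a 10.4 kcal/mol barrier in free energy (harmonic, 1 M) above the separated molecules at ωB97M-V/def2-TZVP//B3LYP-D3(BJ)/def2-SVP in the gas phase, and the other treatment has an 11.1 kcal/mol barrier in free energy (low modes after Grimme, 1 M) above the separated molecules at ωB97M-V/def2-TZVP//B3LYP-D3(BJ)/def2-SVP in the gas phase.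

What do other functionals give on the same geometries? Side by side, keeping the structures of the saddle point and of the minima on both sides as B3LYP-D3(BJ)/def2-SVP gave them, the barrier in electronic energy above the separated molecules in the gas phase is -6.0 kcal/mol at B3LYP-D3(BJ)/def2-SVP, -2.1 kcal/mol at M06-2X/def2-TZVP, -6.8 kcal/mol at PBE0-D3(BJ)/def2-SVP, -4.4 kcal/mol at ωB97X-D/def2-SVP and -2.3 kcal/mol at ωB97M-V/def2-TZVP. Measured as differences, set against B3LYP-D3(BJ)/def2-SVP, M06-2X/def2-TZVP//B3LYP-D3(BJ)/def2-SVP raises the barrier, counted from the separated molecules, by 3.9 kcal/mol, both in electronic energy in the gas phase. Likewise, set against B3LYP-D3(BJ)/def2-SVP, ωB97X-D/def2-SVP//B3LYP-D3(BJ)/def2-SVP raises the barrier, counted from the separated molecules, by 1.6 kcal/mol, both in electronic energy in the gas phase, while set against B3LYP-D3(BJ)/def2-SVP, PBE0-D3(BJ)/def2-SVP//B3LYP-D3(BJ)/def2-SVP moves the barrier, counted from the separated molecules, by 0.8 kcal/mol, which counts as about the same, both in electronic energy in the gas phase. What does a surrounding medium do? For the first continuum, going from the gas phase to a conductor-like polarizable continuum model of toluene at B3LYP-D3(BJ)/def2-SVP, in electronic energy, raises the barrier, counted from the separated molecules, by 1.2 kcal/mol. For the second, going from the gas phase to a conductor-like polarizable continuum model of acetonitrile at B3LYP-D3(BJ)/def2-SVP, in electronic energy, raises the barrier, counted from the separated molecules, by 2.3 kcal/mol.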